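The bonds to make and break are read off the drawn reaction, `CO[C:1](=[O:8])[N-:7][N+:9]#[C:5]C#N>>CO[c:1]1[o:8][c:5](C#N)[n:9][n:7]1`: C5-O8 forms, and no bond is drawn as breaking. As drawn, from left to right, this step is a ring closure of an N-acyl nitrile imine to a 1,3,4-oxadiazole. The ring closes through the carbonyl oxygen of the alkoxycarbonyl group on nitrogen, not through that group's alkoxy oxygen. In the reactant, N7 carries the formal negative charge and N9 the formal positive charge; N7 is bonded to the carbonyl carbon C1 and to N9, and N9 is joined by a triple bond to C5, which bears the cyano group. C1 bears the methoxy group and a double bond to O8. In the product, C1, O8, C5, N9 and N7 make up a five-membered ring, with the methoxy group still on C1 and the cyano group still on C5. As drawn, C1-O8 drops to a single bond, N7-C1 rises to a double bond, and C5-N9 goes from a triple to a double bond.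

The saddle point and the minima on both sides were optimised at B3LYP-D3(BJ)/def2-SVP in the gas phase, and every other level here is a single point on those structures. How high does the saddle point stand above the reactant, and by how much does that number differ from level to level? What reaction energy belongs to each level? For the numbers below, here the level is B3LYP-D3(BJ)/def2-SVP in the gas phase, energies are told in electronic energy and a barrier is measured from the reactant at its lowest located minimum, save where something else is named.

The shifts come in turn, beginning with the level that shares the basis set of the optimisation: set against B3LYP-D3(BJ)/def2-SVP, B3LYP/def2-SVP//B3LYP-D3(BJ)/def2-SVP moves the barrier, counted from the reactant at its lowest located minimum, by 0.9 kcal/mol: the two values count as about the same; both barriers are in electronic energy in the gas phase. Turning to a level with another functional and another basis set, set against B3LYP-D3(BJ)/def2-SVP, PBE0-D3(BJ)/def2-TZVP//B3LYP-D3(BJ)/def2-SVP lowers the barrier, counted from the reactant at its lowest located minimum, by 1.5 kcal/mol; both barriers are in electronic energy in the gas phase. On that basis set with a third functional, set against B3LYP-D3(BJ)/def2-SVP, ωB97M-V/def2-TZVP//B3LYP-D3(BJ)/def2-SVP lowers the barrier, counted from the reactant at its lowest located minimum, by 3.9 kcal/mol; both barriers are in electronic energy in the gas phase.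

Now the barriers themselves, in the same order. Closing C5-O8 costs a 14.1 kcal/mol barrier above the reactant at its lowest located minimum, in electronic energy at B3LYP-D3(BJ)/def2-SVP in the gas phase. The calculation then gives a 15.0 kcal/mol barrier above the reactant at its lowest located minimum, in electronic energy at B3LYP/def2-SVP//B3LYP-D3(BJ)/def2-SVP in the gas phase. Next comes a 12.6 kcal/mol barrier above the reactant at its lowest located minimum, in electronic energy at PBE0-D3(BJ)/def2-TZVP//B3LYP-D3(BJ)/def2-SVP in the gas phase. The series closes with a 10.2 kcal/mol barrier above the reactant at its lowest located minimum, in electronic energy at ωB97M-V/def2-TZVP//B3LYP-D3(BJ)/def2-SVP in the gas phase.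

The whole step, from the open chain to the ring, remains. The path from `COC(=O)[N-][N+]#CC#N` to `COc1nnc(C#N)o1` has a reaction energy of -16.0 kcal/mol between the reactant and the product, each at its lowest located minimum, in electronic energy at B3LYP-D3(BJ)/def2-SVP in the gas phase. Beside it stands a reaction energy of -15.3 kcal/mol between the reactant and the product, each at its lowest located minimum, in electronic energy at B3LYP/def2-SVP//B3LYP-D3(BJ)/def2-SVP in the gas phase. Then comes a reaction energy of -22.8 kcal/mol between the reactant and the product, each at its lowest located minimum, in electronic energy at PBE0-D3(BJ)/def2-TZVP//B3LYP-D3(BJ)/def2-SVP in the gas phase. The series ends with a reaction energy of -29.2 kcal/mol between the reactant and the product, each at its lowest located minimum, in electronic energy at ωB97M-V/def2-TZVP//B3LYP-D3(BJ)/def2-SVP in the gas phase.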